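Across `c1coc(C/[C:5](=[O+:2]/[O-:7])[CH2:8]c2ncco2)n1>>c1coc(C/[C:5]([O:2][OH:7])=[CH:8]\c2ncco2)n1`, H8-O7 forms and H8-C8 breaks. As drawn, from left to right, this step is a 1,4-shift of a hydrogen from the syn alkyl group of a carbonyl oxide to its end oxygen. The reactant `[O-:7][O+:2]=[C:5](Cc1ncco1)[CH2:8]c1ncco1` is a carbonyl oxide. Its central carbon, C5, is double-bonded to O2, and O2 is bonded in turn to the end oxygen O7. O2 carries a formal positive charge and O7 a formal negative charge, and O7 bears no hydrogen. C5 has two further neighbours, C8 and an unlabelled carbon, and each of these is a methylene group carrying an oxazole ring. That ring has five members and is joined through the ring carbon standing between its oxygen and its nitrogen. The two substituents on C5 have the same connectivity, and the drawing singles out C8 as the carbon that gives up a hydrogen. Of the two hydrogens on C8, H8 is the one that passes to O7. The product `[OH:7][O:2]/[C:5](=[CH:8]/c1ncco1)Cc1ncco1` is a vinyl hydroperoxide and carries no formal charges. In it, the former H8 sits on O7, which forms the hydroxyl end of a hydroperoxide group attached to C5 through O2. C5-O2 drops to a single bond, and C8-C5 rises to a double bond. C8 is now a vinylic carbon bearing one hydrogen and its oxazole ring, and C5 is the other vinylic carbon, bearing the hydroperoxide group and the unlabelled methylene group. By reaction energy is meant the difference between the reactant and the product, each at its lowest located minimum; all energies are electronic energies in the gas phase; one set of geometries, optimised at B3LYP-D3(BJ)/def2-SVP, serves both levels. This step's reaction energy reads -27.2 kcal/mol at M06-2X/def2-TZVP and -25.0 kcal/mol at ωB97M-V/def2-TZVP: a shift of +2.2 kcal/mol. Over 62 counted steps of this class, the median shift is +1.7 kcal/mol, with eight of ten between +1.3 kcal/mol and +2.2 kcal/mol; among those counted, this step lies at the upper end of that span. On a further step of the class, the class's rule gives its reaction energy at ωB97M-V/def2-TZVP as the one at M06-2X/def2-TZVP plus 1.7 kcal/mol, usually to within 0.5 kcal/mol, that span's farthest reach from its median; that margin is on the change of level alone. Worked on this step, -27.2 kcal/mol plus 1.7 kcal/mol makes -25.5 kcal/mol; the value computed at ωB97M-V/def2-TZVP is -25.0 kcal/mol, a gap of 0.5 kcal/mol, inside the margin.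

How often such an estimate holds was counted on some computed cases of the class; for further cases it may hold less often.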